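`c1cc([C:1]([O:6][CH2:7][CH:4]=[CH2:9])=[S:8])ccn1>>c1cc([C:1](=[O:6])[S:8][CH2:9][CH:4]=[CH2:7])ccn1`

`CC(C)[C:1]([O:6][CH2:7][CH:4]=[CH2:9])=[S:8]>>CC(C)[C:1](=[O:6])[S:8][CH2:9][CH:4]=[CH2:7]`

Read from left to right, both reactions drawn here are of one class: each is a [3,3] rearrangement of an O-allylic thiono compound to the S-allylic thiolo compound, drawn as one step.

Both the 4-pyridyl member and the isopropyl member share one reacting core: C1 carries a double bond to S8 and a single bond to O6, and O6 holds an allyl chain running from C7 through C4 to C9, with the double bond between C4 and C9. In both reactions, S8-C9 forms and O6-C7 breaks. C1-O6 rises to a double bond and S8-C1 drops to a single bond. C7-C4 rises to a double bond and C4-C9 drops to a single bond. The one group that changes stands on C1. In the 4-pyridyl member it is a pyridine ring of six atoms, attached through the ring carbon across from the nitrogen. In the isopropyl member it is a carbon bearing two methyl groups and one hydrogen. C1 keeps this group, O6 and S8 as its neighbours throughout, and it sits next to O6 and S8, the atoms that carry the bond that breaks and the bond that forms. Each product is a thiolo compound with the allyl chain on S8 through C9, and with C7 as the open alkene end.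

The barriers are given in electronic energy, all of them at B3LYP-D3(BJ)/def2-SVP; either member's barrier starts from the reactant at its lowest located minimum; the geometries come from the gas phase for both media; which barrier is the lower is said only for gaps over 1.0 kcal/mol. The members are compared by their chair transition states, and the boat ones are left out.

In the gas phase the barrier is 28.0 kcal/mol for the 4-pyridyl member and 30.1 kcal/mol for the isopropyl member; the gap is 2.1 kcal/mol, and the lower barrier is the 4-pyridyl member's.

In a conductor-like polarizable continuum model of acetonitrile one finds a barrier of 25.4 kcal/mol for the 4-pyridyl member and of 28.0 kcal/mol for the isopropyl member, a gap of 2.6 kcal/mol with the 4-pyridyl member as the lower.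

The barriers move by -2.6 kcal/mol for the 4-pyridyl member and by -2.1 kcal/mol for the isopropyl member between the gas phase and the conductor-like model of acetonitrile; the isopropyl member's barrier less the 4-pyridyl member's makes a gap of +2.1 kcal/mol before the change and of +2.6 kcal/mol after, a move of 0.5 kcal/mol.

Taking the counted pairs of the class together, 143 pairs of 121 reactions, the median size of a barrier's move is 1.6 kcal/mol, that of a gap's move 0.5 kcal/mol; 1.3 kcal/mol or less is the move of eight gaps in ten; where the gap is called in the gas phase, in 79 pairs, the order holds in the conductor-like model of acetonitrile in 53, turns in none and is too close to call in 26; the count takes in this pair too.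

As for a further pair of this class, the gap in the conductor-like model of acetonitrile is estimated as the gap in the gas phase, plus or minus 1.3 kcal/mol in eight cases of ten; the barriers themselves move at least twice as far: 1.6 kcal/mol in the median against 0.5 kcal/mol; these numbers leave aside how near the continuum model comes to the truth.

This pair's gap moves by 0.5 kcal/mol, within the allowance of 1.3 kcal/mol; the order of the two holds, with the 4-pyridyl member the lower in the gas phase as in the conductor-like model of acetonitrile.

How often such an estimate holds was counted on some computed cases of the class; for further cases it may hold less often.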